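We begin with what sits on the reacting atoms in `C[C:7](=[CH2:4])[O:9][CH2:3]/[CH:6]=[CH:5]/c1cccc([N+](=O)[O-])c1>>C[C:7]([CH2:4][C@@H:5](c1cccc([N+](=O)[O-])c1)[CH:6]=[CH2:3])=[O:9]`. C7 carries a methyl group, O9 and, through its double bond, the methylene end C4. O9 is an ether oxygen, bonded to C7 on one side and to the methylene C3 on the other. C3 is bonded to C6, and C6 is double-bonded to C5. C5 holds a hydrogen and a phenyl ring with a nitro group meta to the point of attachment. On the right of the arrow, C5 is a stereocentre bearing that same ring, a vinyl group made of C6 and C3, and C4, itself bonded to the ketone carbon C7. O9 is now the carbonyl oxygen on C7, and C3 is the terminal methylene of the vinyl group.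

The step drawn here, read from left to right, is a Claisen-type [3,3]-sigmatropic rearrangement of an allyl vinyl or allyl aryl ether, sulfide or amine.

Reading the two sides against each other, C4-C5 forms and O9-C3 breaks. C7-O9 rises to a double bond and C3-C6 rises to a double bond, while C4-C7 drops to a single bond and C6-C5 drops to a single bond. The chain that reacts runs C4, C7, O9, C3, C6, C5, so its two ends are C4 and C5, and those two atoms must join. In the calculation, these six atoms form a ring at the transition state, and the ring is a boat.

Two conventions go on the board now. For the energies, unless something else is named, an energy here is an electronic energy at B3LYP-D3(BJ)/def2-SVP in the gas phase and a barrier is counted from the minimum at the reactant end of the path. For the bonds, the charges are IAO charges and the bond orders are of Wiberg's kind, in the IAO basis.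

We put our fingers on C4-C5 and O9-C3 and start walking. In the calculation, the point at 2% of the stretch of the path in which the bonds change has an electronic energy at B3LYP-D3(BJ)/def2-SVP in the gas phase of 14.8 kcal/mol above the minimum at the reactant end of the path, with 2.75 Å for C4-C5 (bond order 0.03), 1.48 Å for O9-C3 (0.87).

Where does the transition state lie? The transition state comes at 42% of the stretch of the path in which the bonds change. Early or late is judged here by the bond orders: on average the two forming and breaking bonds have come 45% of their way at the transition state (early under 40%, late over 60%), which makes it central; the place on the way, in per cent of the stretch, is a second measure.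

How high is that saddle point? The climb comes out as a 28.6 kcal/mol barrier above the minimum at the reactant end of the path, in electronic energy at B3LYP-D3(BJ)/def2-SVP in the gas phase. Right beside it stands a 35.0 kcal/mol barrier above the minimum at the reactant end of the path, in electronic energy at ωB97M-V/def2-TZVP//B3LYP-D3(BJ)/def2-SVP in the gas phase.

What do O9-C3 and C4-C5 look like at the transition state? The point at 42% of the stretch of the path in which the bonds change has an electronic energy at B3LYP-D3(BJ)/def2-SVP in the gas phase of 28.6 kcal/mol above the minimum at the reactant end of the path, with 2.43 Å for C4-C5 (bond order 0.28), 2.00 Å for O9-C3 (0.37).

Do the two bonds change together or one after the other? Along the path O9-C3 changes before C4-C5. Along the path the bonds change in one stage.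

On the far side of the saddle we return to C4-C5 and O9-C3. Here, the point at 73% of the stretch of the path in which the bonds change has an electronic energy at B3LYP-D3(BJ)/def2-SVP in the gas phase of 19.0 kcal/mol above the minimum at the reactant end of the path, with 2.05 Å for C4-C5 (bond order 0.66), 2.32 Å for O9-C3 (0.09).

The path goes on beyond the point at 73% of that stretch: the energy there is still 32.0 kcal/mol above the minimum at the product end of the path. The step as a whole has a reaction energy that comes to -13.0 kcal/mol between the minima at the two ends of the path, in electronic energy at B3LYP-D3(BJ)/def2-SVP in the gas phase.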